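Start with what the drawing alone settles. In `Br[C:2]([CH:8]=[CH2:6])=[CH2:1].Fc1c(F)c(F)c(C[CH:7]=[O:3])c(F)c1F>>Fc1c(F)c(F)c(C[C@H:7]2[CH2:6][CH:8]=[C:2](Br)[CH2:1][O:3]2)c(F)c1F` the bromine sits on C2, and C2 stands next to C1, a diene end. The same place carries a formyl group in the other diene, `[CH2:6]=[CH:8][C:2](=[CH2:1])C=O`, and nothing else differs. The aldehyde partner `[O:3]=[CH:7]Cc1c(F)c(F)c(F)c(F)c1F` is common to both and has a benzyl arm with five fluorines on C7. Two bonds form, C6-C7 and C1-O3, and a six-membered ring closes. So the varied group stands on neither atom of a new bond, only next to one of them. C6 lies further off, across C8.

What should such a change do to the barrier? The forecaster reasoned that a bromine at C2 would neither raise the diene's filled orbital much nor lower its empty one. It reasoned that a formyl group at C2 would lower the empty orbital markedly and make C1 electrophilic, and that the oxygen lone pair of the aldehyde would approach that carbon. The forecaster expected the formyl diene to have the lower barrier, and it guessed a size for the gap as well.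

Unless something else is named, barriers are counted from the separated molecules and given in electronic energy, in the gas phase, at ωB97M-V/def2-TZVP//B3LYP-D3(BJ)/def2-SVP. The blind forecast that the formyl member would have the lower barrier holds: the barrier in electronic energy above the separated molecules at ωB97M-V/def2-TZVP//B3LYP-D3(BJ)/def2-SVP in the gas phase for the bromo member, 23.7 kcal/mol, is higher than that for the formyl member, 18.5 kcal/mol. Taking the two side by side, the barrier in electronic energy above the separated molecules at ωB97M-V/def2-TZVP//B3LYP-D3(BJ)/def2-SVP in the gas phase of the formyl member lies 5.2 kcal/mol below that of the bromo member. For the margin itself, the blind forecast of 2.0 kcal/mol for the gap by which the formyl member would lie below the other, both barriers taken in electronic energy above the separated molecules at ωB97M-V/def2-TZVP//B3LYP-D3(BJ)/def2-SVP in the gas phase, came out 3.2 kcal/mol too small. A sceptic next asks how far this hangs on the level. The barrier in electronic energy above the separated molecules at B3LYP-D3(BJ)/def2-SVP in the gas phase for the formyl member, 11.4 kcal/mol, is lower than that for the bromo member, 16.3 kcal/mol.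

Now the transition states, where the reacting atoms form an endo ring of six atoms in both members. The varied group stands next to C1. How long is C1-O3 at each saddle point? C1-O3 at the transition state of the formyl member, 1.95 Å, is shorter than that bond at the transition state of the bromo member, 2.01 Å. And the bond at the far diene end? C6-C7 at the transition state of the formyl member, 2.12 Å, is longer than that bond at the transition state of the bromo member, 2.06 Å.

Lengths are one measure, and bond orders come in next: by bond order is meant the Wiberg bond order in the IAO basis, at B3LYP-D3(BJ)/def2-SVP. How far has each bond come? The two members are about the same in the share of its change in bond order that C6-C7 has made and the share of its change in bond order that C1-O3 has made, all at the transition state. Bond against bond, at the transition state of the formyl member, C6-C7 and C1-O3 are about equally far along. Where do the saddle points stand on the path? The transition state is central in both members. And what lies at the end of the step? The reaction energy in electronic energy between the separate, relaxed molecules of the two sides at ωB97M-V/def2-TZVP//B3LYP-D3(BJ)/def2-SVP in the gas phase for the formyl member, -32.7 kcal/mol, is lower than that for the bromo member, -30.0 kcal/mol.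

Does the barrier go along with the C1-O3 distance at the transition state?

In this pair the lower barrier in electronic energy above the separated molecules at ωB97M-V/def2-TZVP//B3LYP-D3(BJ)/def2-SVP in the gas phase goes with the shorter C1-O3 distance at the transition state.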